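What could the forecaster see? It had the structures, the bonds that change, the level and the medium. What could it not see? It had no number from the calculation, and for the next few minutes you are in the same position. Here is the step as drawn: `CC/[CH:2]=[N+:6](/C)[CH2-:5].CC(C)[C:1]#[CH:9]>>CC[C@H:2]1[N:6](C)[CH2:5][C:1](C(C)C)=[CH:9]1`. As drawn, from left to right, this step is a 1,3-dipolar cycloaddition of an azomethine ylide to an alkyne. Partner A is `[CH2-:5]/[N+:6](C)=[CH:2]\CC`, which bears C2, C5 and N6, and partner B is `[CH:9]#[C:1]C(C)C`, which bears C1 and C9.

Read the structures with me before anything else. In partner A, C2 carries an ethyl chain and is double-bonded to N6. N6 carries a methyl group and the positive formal charge, and C5 is a methylene end with the negative formal charge. In partner B, C1 carries the isopropyl group and is triply bonded to C9, the terminal carbon. Which bonds must form? Two: C2-C9 and C5-C1. The ring that closes holds five atoms: C2, N6, C5, C1 and C9. On the product side, C2-N6 drops to a single bond and C9-C1 drops to a double bond.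

Now think along with the forecaster. How high should the barrier be? The forecaster reasoned that an ylide with no stabilizing group on either end would be high-lying and very reactive. It argued that the unactivated alkyne would offer no strong polarization, but that the reactivity of such an ylide should still make the barrier low.

What about the two contacts? The forecaster argued that the terminal carbon C9 would be the better place to accept electrons and would carry no load of substituents. It concluded that C2-C9 should be the shorter contact. It reasoned that the branched isopropyl group on C1 would keep C5-C1 longer.

And the look of the transition state? The forecaster expected a strongly exothermic step, since two pi bonds would become two sigma bonds and a ring would close. It concluded that the transition state should lie early, with both forming bonds still long.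

Now open the calculation, and start at the saddle point. How far apart are the atoms that must bond? The optimised structure has C2-C9 at 2.49 Å at the transition state. The forecast of 2.25 Å for C2-C9 was 0.24 Å too short. Turn to the other contact, where the same structure has C5-C1 at 2.53 Å. The forecast of 2.45 Å for C5-C1 was 0.08 Å too short, which counts as a hit. Set those distances beside the ring itself, with C2-C9 at 1.51 Å at the product end of the path and C5-C1 at 1.51 Å.

Distances are one measure of bonding, and you need a second. Here, bond orders are Wiberg bond orders in the IAO basis and charges are IAO charges, at B3LYP-D3(BJ)/def2-SVP. The bond order of C2-C9 at the transition state, 0.21, and that of C5-C1, 0.20, are about the same. In partner A, the two bonds to N6 stand at a bond order of 1.34 for C2-N6 at the transition state and a bond order of 1.32 for C5-N6. In partner B, the link between the alkyne carbons stands at a bond order of 2.64 for C9-C1. How far has the new bonding come? The two forming bonds have made 19% of their change in bond order on average. The blind forecast that the transition state would be early holds: the transition state is early. What of the course of the step? The path runs in one stage, and along the path C2-C9 and C5-C1 change together.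

Which way does charge travel? Partner A has given up 0.13 e of charge at the transition state, and partner B has taken up 0.13 e of charge at the transition state. Follow C5, with -0.41 e on C5 at the reactant end of the path and then -0.33 e on C5 at the transition state. Follow C9, with -0.25 e on C9 at the reactant end of the path and then -0.28 e on C9 at the transition state. And the frontier orbitals? The gap from the HOMO of partner A to the LUMO of partner B at B3LYP-D3(BJ)/def2-SVP, 5.1 eV, is smaller than the gap from the HOMO of partner B to the LUMO of partner A at B3LYP-D3(BJ)/def2-SVP, 7.3 eV.

That leaves the energy. Unless something else is named, an energy here is an electronic energy at ωB97M-V/def2-TZVP on geometries from B3LYP-D3(BJ)/def2-SVP in the gas phase and a barrier is counted from the separated molecules. For the ring closure as a whole, the calculation arrives at a reaction energy of -85.5 kcal/mol at ωB97M-V/def2-TZVP//B3LYP-D3(BJ)/def2-SVP in the gas phase, in electronic energy, between the separate, relaxed molecules of the two sides. How high is the climb to the saddle point? One estimate comes to a barrier of 3.1 kcal/mol at B3LYP-D3(BJ)/def2-TZVP//B3LYP-D3(BJ)/def2-SVP in the gas phase, in electronic energy, above the separated molecules. Next comes a barrier of 2.7 kcal/mol at ωB97M-V/def2-TZVP//B3LYP-D3(BJ)/def2-SVP in the gas phase, in electronic energy, above the separated molecules. The blind forecast of 9.0 kcal/mol for the barrier in electronic energy above the separated molecules at ωB97M-V/def2-TZVP//B3LYP-D3(BJ)/def2-SVP in the gas phase was 6.3 kcal/mol too high.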